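For the step `C1C[C:2](=[CH2:8])[C:4]1=[CH2:9].COC(=O)OC[CH:6]=[O:5]>>COC(=O)OC[C@@H:6]1[CH2:9][C:4]2=[C:2](CC2)[CH2:8][O:5]1`, how high is the barrier, what is the reaction energy, and how far do both numbers differ from level to level on the same set of structures?

The ring of atoms in which the bonds change runs through C9, C4, C2, C8, O5 and C6, and at the saddle point these six reacting atoms form a closed ring, with an exo transition state. The diene `[CH2:9]=[C:4]1CC[C:2]1=[CH2:8]` carries its two methylene ends, C8 on C2 and C9 on C4, on neighbouring atoms of a four-membered ring. Its partner `COC(=O)OC[CH:6]=[O:5]` brings the double bond C6-O5, and C6 also bears the side chain with the carbonate. The product is `COC(=O)OC[C@@H:6]1[CH2:9][C:4]2=[C:2](CC2)[CH2:8][O:5]1`. Reading the two sides against each other, two bonds form, C9-C6 and C8-O5. C6-O5, C9-C4 and C2-C8 each drop to a single bond, while C4-C2 rises to a double bond. The four-membered ring survives, now fused to a new six-membered ring that holds the oxygen.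

The step drawn here, read from left to right, is a hetero-Diels-Alder reaction of a diene with a heterodienophile.

Two questions stay open. How high is the barrier on this path, and how much energy does the step release? What does each further level say about the same structures?

The saddle point and the minima on both sides were optimised at B3LYP-D3(BJ)/def2-SVP, and every other level here is a single point on those structures. The setting, unless another is named: electronic energy, B3LYP-D3(BJ)/def2-SVP, the gas phase, with a barrier measured from the separated molecules. The calculation finds an 18.4 kcal/mol barrier above the separated molecules, in electronic energy at B3LYP-D3(BJ)/def2-SVP in the gas phase. For the step as a whole it has a -24.7 kcal/mol reaction energy between the separate, relaxed molecules of the two sides, in electronic energy at B3LYP-D3(BJ)/def2-SVP in the gas phase.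

Taking the dispersion term away leaves a 26.1 kcal/mol barrier above the separated molecules, in electronic energy at B3LYP/def2-SVP//B3LYP-D3(BJ)/def2-SVP in the gas phase. The whole step then stands at a -18.0 kcal/mol reaction energy between the separate, relaxed molecules of the two sides, in electronic energy at B3LYP/def2-SVP//B3LYP-D3(BJ)/def2-SVP in the gas phase. At B3LYP-D3(BJ)/def2-SVP, in electronic energy, the D3(BJ) dispersion term lowers the barrier, counted from the separated molecules, by 7.7 kcal/mol.

The next name on the list brings a 20.3 kcal/mol barrier above the separated molecules, in electronic energy at M06-2X/6-31G(d)//B3LYP-D3(BJ)/def2-SVP in the gas phase. Its figure for the whole step is a -31.4 kcal/mol reaction energy between the separate, relaxed molecules of the two sides, in electronic energy at M06-2X/6-31G(d)//B3LYP-D3(BJ)/def2-SVP in the gas phase. Set against B3LYP-D3(BJ)/def2-SVP, M06-2X/6-31G(d)//B3LYP-D3(BJ)/def2-SVP raises the barrier, counted from the separated molecules, by 1.9 kcal/mol; both barriers are in electronic energy in the gas phase.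

The following pair of levels differs in the basis set alone. One of the pair comes with a 16.3 kcal/mol barrier above the separated molecules, in electronic energy at PBE0-D3(BJ)/def2-SVP//B3LYP-D3(BJ)/def2-SVP in the gas phase. Beside it stands a -33.6 kcal/mol reaction energy between the separate, relaxed molecules of the two sides, in electronic energy at PBE0-D3(BJ)/def2-SVP//B3LYP-D3(BJ)/def2-SVP in the gas phase. Set against B3LYP-D3(BJ)/def2-SVP, PBE0-D3(BJ)/def2-SVP//B3LYP-D3(BJ)/def2-SVP lowers the barrier, counted from the separated molecules, by 2.1 kcal/mol; both barriers are in electronic energy in the gas phase. Its partner in the pair brings an 18.7 kcal/mol barrier above the separated molecules, in electronic energy at PBE0-D3(BJ)/def2-TZVP//B3LYP-D3(BJ)/def2-SVP in the gas phase. The step as a whole there comes to a -27.8 kcal/mol reaction energy between the separate, relaxed molecules of the two sides, in electronic energy at PBE0-D3(BJ)/def2-TZVP//B3LYP-D3(BJ)/def2-SVP in the gas phase. Set against B3LYP-D3(BJ)/def2-SVP, PBE0-D3(BJ)/def2-TZVP//B3LYP-D3(BJ)/def2-SVP moves the barrier, counted from the separated molecules, by 0.3 kcal/mol: the two values count as about the same; both barriers are in electronic energy in the gas phase.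

The last single point on these structures brings a 24.3 kcal/mol barrier above the separated molecules, in electronic energy at ωB97M-V/def2-TZVP//B3LYP-D3(BJ)/def2-SVP in the gas phase. Its value for the whole step is a -24.7 kcal/mol reaction energy between the separate, relaxed molecules of the two sides, in electronic energy at ωB97M-V/def2-TZVP//B3LYP-D3(BJ)/def2-SVP in the gas phase. Set against B3LYP-D3(BJ)/def2-SVP, ωB97M-V/def2-TZVP//B3LYP-D3(BJ)/def2-SVP raises the barrier, counted from the separated molecules, by 5.9 kcal/mol; both barriers are in electronic energy in the gas phase.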